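How high is the barrier for this ring to come apart, and what do I allow for on a next step of the same kind?

Let us begin with what the drawing holds, the groups on and beside the reacting atoms: `COC(=O)C[C@:9]1(c2ccccc2)[CH2:5][C:1](=O)[O:3]1>>COC(=O)C[C:9](c1ccccc1)=[CH2:5].O=[C:1]=[O:3]`. As drawn, from left to right, this step is a loss of carbon dioxide from a beta-lactone ([2+2] cycloreversion to an alkene).

The reactant is a lactone with a four-membered ring. Walk round that ring and you meet C1, O3, C9 and C5, and then C1 again. C1 is the carbonyl carbon: it bears a doubly bonded oxygen outside the ring, and its two ring neighbours are O3 and C5. O3 is the ring oxygen, the link between the carbonyl carbon and C9. C9 carries no hydrogen. It has four different partners: O3, C5, a phenyl group, and a methylene that leads on to a methyl ester. It is drawn with a defined configuration, and it is the one stereocentre of the molecule. C5 is a ring methylene with two hydrogens, set between C9 and C1. The ester group stands one methylene away from C9, outside the ring, and none of its bonds changes.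

Now the bonds. Two bonds break, C5-C1 and C9-O3, which are opposite sides of the ring. C5-C9 rises to a double bond, and O3-C1 rises to a double bond. The new alkene, `[CH2:5]=[C:9](CC(=O)OC)c1ccccc1`, has C5 as a terminal methylene, and C9 now bears the phenyl group and the ester side chain, with its stereocentre gone. C1 now carries two double bonds to oxygen, in `O=C=O`.

Gas phase, electronic energies, barriers from the reactant at its lowest located minimum; the geometries come from B3LYP-D3(BJ)/def2-SVP. The barrier of this step: 30.8 kcal/mol at B3LYP-D3(BJ)/def2-SVP; 28.8 kcal/mol at B3LYP-D3(BJ)/def2-TZVP; the move, -2.0 kcal/mol. Over 166 steps of the class, computed alike, that change has a median of -3.1 kcal/mol; its middle eight tenths run from -3.9 kcal/mol to -2.3 kcal/mol: this step lies over the upper end of that span. Add the class's median to a barrier at B3LYP-D3(BJ)/def2-SVP: in eight of ten or more of these steps the sum lay within 0.8 kcal/mol of the barrier at B3LYP-D3(BJ)/def2-TZVP; on a next step of the class allow for as much. Held against this step: the sum, 27.7 kcal/mol, lies 1.1 kcal/mol from the barrier at B3LYP-D3(BJ)/def2-TZVP, 28.8 kcal/mol: outside the allowance. B3LYP-D3(BJ)/def2-TZVP puts this step's barrier too low: on the same geometries ωB97M-V/def2-TZVP gives 39.9 kcal/mol.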